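`C/[N:3]=[NH+:9]\[CH-:4]C.[H][H]`

The bonds that change here lie in a ring of five atoms: C4, N9 and N3 from one partner, Ha and Hb from the other. The three-atom partner is `C/[N:3]=[NH+:9]\[CH-:4]C`. As drawn, C4 carries a formal negative charge and a methyl group, N9 in the middle carries a formal positive charge and one hydrogen, and N3 at the other end carries a methyl group and is drawn with a double bond to N9. The second partner is simply dihydrogen, `[H][H]`. The product is `C[NH:3][NH:9][CH2:4]C`, a chain with single bonds throughout, in which each end of the three-atom unit has picked up one hydrogen.

Reading the two drawings side by side gives the bookkeeping. C4-Hb forms. N3-Ha forms. Ha-Hb breaks. The middle atom N9 keeps its own hydrogen and takes none from the incoming molecule.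

That leaves the questions a drawing cannot answer. How high is the climb? Where on the path does the top lie? Does the dihydrogen bond give way as the new bond to nitrogen is made, or is one of the two done while the other waits?

Two conventions come in ahead of any number. On energies, barriers are counted from the complex of the two partners; unless something else is named they are given in electronic energy, in the gas phase, at B3LYP-D3(BJ)/def2-SVP. On bonding, the bond orders are of Wiberg's kind, in the IAO basis.

Now walk the path from the reactant end. The thing to look at on the way up is how close each hydrogen stands to its future partner, and how much of the bond between the two hydrogens is still there: at 23% of the stretch of the path in which the bonds change the electronic energy at B3LYP-D3(BJ)/def2-SVP in the gas phase is 17.2 kcal/mol above the complex of the two partners, with C4-Hb at 2.07 Å (bond order 0.11), N3-Ha at 1.81 Å (0.13), Ha-Hb at 0.80 Å (0.84).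

The next thing to ask is the height of the top itself. The path has a 23.4 kcal/mol barrier in electronic energy above the complex of the two partners at B3LYP-D3(BJ)/def2-SVP in the gas phase. On the same geometries, a second method returns a 23.5 kcal/mol barrier in electronic energy above the complex of the two partners at ωB97M-V/def2-TZVP//B3LYP-D3(BJ)/def2-SVP in the gas phase. As for its place, the transition state lies at 54% of the stretch of the path in which the bonds change.

Beyond the top, the same three distances are worth another look, now with an eye on which hydrogen belongs to which atom: at 75% of the stretch of the path in which the bonds change the electronic energy at B3LYP-D3(BJ)/def2-SVP in the gas phase is 13.5 kcal/mol above the complex of the two partners, with C4-Hb at 1.54 Å (bond order 0.63), N3-Ha at 1.27 Å (0.67), Ha-Hb at 1.22 Å (0.24).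

The last open question is about timing, for the bond that is lost and the new bond at nitrogen. The calculation finds that along the path Ha-Hb and N3-Ha change together.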